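Which bonds change in `CC/N=c1\nc(-c2ccccc2)n(-c2ccc[c:4]([Br:2])c2)s1.[Cu:1]<-1(<-[n]2c(cccc2)-c2[n]1cccc2)[N:3]1CCCC1=O>>[Cu:1]<-1(<-[n]2c(-c3cccc[n]13)cccc2)([Br:2])([c:4]1cccc(-n2s/c(nc2-c2ccccc2)=N/CC)c1)[N:3]1C(CCC1)=O`, and what does the climb cost? As the drawing has it, Cu1-C4 and Cu1-Br2 form while C4-Br2 breaks. The change drawn is an oxidative addition of an aryl halide to a neutral copper complex. In the starting complex Cu1 holds bipyridine and a deprotonated pyrrolidinone. N3 sits in a five-membered ring, where it is bonded to the carbonyl carbon. Both geometries and energies were computed with OrbMol v2 (a neural network potential). The two drawn molecules make up a single complex at the start, and the aryl halide is not yet bound to Cu1 at the start, and its approach is part of the climb. Br2 is bonded to C4 of a benzene ring, and one ring carbon separates C4 from the carbon that carries a five-membered ring of sulfur, nitrogen and carbon atoms. That ring also bears a phenyl group and an imine nitrogen with an ethyl group on it. The complex was taken as a singlet throughout. Keep one limit in view as you read on. This is a single step of the cycle, from a complex taken as already formed. In the drawn end, Cu1 holds the bipyridine, N3, Br2 and C4 together.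

The forecaster had the structures, the type of step, the method and a remark on the start, and no number. The forecaster read the copper as electron-rich with a full d shell, and took the anionic amide nitrogen N3 as a strong donor that pushed up the filled metal orbitals, while the bipyridine could accept some charge. Even so, it reckoned that giving up electrons was costly for copper, whose d shell holds them tightly, and it pictured a crowded five-coordinate end with weak, stretched ligand bonds, which made the step clearly uphill. The meta-linked heterocycle seemed to help only a little by lowering the carbon-bromine antibonding orbital, C4 had no ortho crowding, and bromide struck it as a moderate leaving group, all of which pointed to a substantial but not extreme barrier. It also charged the climb for the dispersion contact of the arene lying beside the complex, lost or reorganised on the way up. The saddle point it pictured as three-centred and fairly late, with Cu1-C4 almost formed and C4-Br2 well stretched. Strong new bonds to aryl and bromide, it judged, repaid part of the cost.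

OrbMol v2 imitates ωB97M-V/def2-TZVPD; a small network trained at this level on like steps corrected the electronic energies. Now to the second half of your question. Barriers count from the starting minimum, in gas-phase electronic energy, except where stated. The step passes over a 29.8 kcal/mol barrier in electronic energy. The barrier counts from a single arrangement and conformer of the partners, and a lower one is not ruled out. On the barrier in electronic energy the forecaster named 30.0 kcal/mol, which is 0.2 kcal/mol too high. The step ends 22.7 kcal/mol above its start in electronic energy. The forecast of 12.0 kcal/mol for the end minus the start in electronic energy proved 10.7 kcal/mol too low. The second minimum faces a return barrier of 7.1 kcal/mol in electronic energy. The climb also carries a free energy barrier of 28.6 kcal/mol at 298 K and one atmosphere (Grimme's treatment of low modes). Thermal terms come from the uncorrected potential. In free energy at 298 K, end minus start is 20.1 kcal/mol.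

Back to the first half of your question, with the atoms followed along the path. C4-Br2 runs from 1.90 Å in the first minimum to 2.26 Å in the transition state and to 2.93 Å in the second minimum. The guess for C4-Br2 at the saddle, 2.20 Å, turned out 0.06 Å too short. Turn next to the partners that Cu1 gains. Cu1-C4 goes from 2.04 Å at the transition state to 1.89 Å in the second minimum. On Cu1-C4 in the transition structure the forecaster gave 2.00 Å, which is 0.04 Å too short. Cu1-Br2 passes from 2.37 Å at the saddle to 2.31 Å in the second minimum. The amide nitrogen has its own entry in this account. Cu1-N3 moves from 1.97 Å in the transition structure to 1.88 Å in the second minimum. Last come the angles at the metal. The angle C4-Cu1-Br2 goes from 61° at the saddle to 88° in the second minimum. At the transition state the angle N3-Cu1-C4 is 95°, in the second minimum 83°. Copper holds one nitrogen of the chelating ligand only loosely at the end of this step.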